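Note to self, the groups at the reacting atoms come straight off the drawing: `Fc1c(F)c(F)c([C:3]([CH:10]=[C:1]=[O:5])=[O:9])c(F)c1F.C[C:8]#[CH:4]>>C[c:8]1[c:1](=[O:5])[cH:10][c:3](-c2c(F)c(F)c(F)c(F)c2F)[o:9][cH:4]1`. As drawn, from left to right, this step is a [4+2] cycloaddition of an alpha-oxoketene with an alkyne to a 4H-pyran-4-one. The left side has two molecules. One carries a pentafluorophenyl ring on C3, and C3 is also the ketone carbon, double-bonded to O9. Next to it stands C10, which bears one hydrogen and is double-bonded to C1, the ketene carbon, and C1 is double-bonded to O5. The other molecule is propyne: C8 carries the methyl group, C4 carries the terminal hydrogen, and a triple bond joins the two. The right side has one molecule, a six-membered ring with one ring oxygen and a ketone group across the ring from that oxygen. The ring runs O9, C3, C10, C1, C8, C4. Two new bonds stand on the product side: O9-C4 forms between the former ketone oxygen and the alkyne carbon with the hydrogen, and C1-C8 forms between the ketene carbon and the alkyne carbon with the methyl group. No connection between two atoms is gone; what goes is multiple bonding. O9-C3 drops to a single bond, C10-C1 drops to a single bond, and C3-C10 rises to a double bond. C4-C8, triple on the left, is a double bond on the right. The energies are electronic, in the gas phase; each reaction energy is taken between the separate, relaxed molecules of the two sides; both levels are run on one set of geometries, from B3LYP-D3(BJ)/def2-SVP. This step's reaction energy is -62.9 kcal/mol at B3LYP-D3(BJ)/def2-SVP and -55.2 kcal/mol at B3LYP-D3(BJ)/def2-TZVP: the reaction energy shifts by +7.7 kcal/mol. Over 277 counted steps of this class, the same change of level shifts the reaction energy by +7.7 kcal/mol in the median, by +7.0 kcal/mol to +8.8 kcal/mol in eight of ten; this step, one of those counted, lies inside that span. Given a further step of the class, add 7.7 kcal/mol to its reaction energy at B3LYP-D3(BJ)/def2-SVP to estimate the one at B3LYP-D3(BJ)/def2-TZVP, give or take 1.1 kcal/mol, as far as that span reaches from the median; it is the shift's spread that the margin measures: how near either level comes to the true value is another matter. Worked on this step, -62.9 kcal/mol plus 7.7 kcal/mol makes -55.2 kcal/mol: the value at B3LYP-D3(BJ)/def2-TZVP, to the tenth.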